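`CC(C)(C)[N+:8]([BH3-:4])=[C:3](C)C>>CC(C)(C)[N:8]([BH2:4])[CH:3](C)C`

`COc1ccc([N+:8]([BH3-:4])=[C:3](C)C)cc1>>COc1ccc([N:8]([BH2:4])[CH:3](C)C)cc1`

The two reactions shown share their class: either one, taken from left to right as drawn, is a hydride shift from boron to carbon in the Lewis adduct of a borane and an imine.

Both reactions start from one molecule and end in one molecule, and in both the reacting atoms are boron B4, nitrogen N8, carbon C3 and the hydrogen H4. On the left-hand side, N8 carries B4 and is joined by a double bond to C3, which bears two methyl groups; the drawing gives N8 a positive and B4 a negative formal charge. B4 holds three hydrogens, H4 among them. On the right-hand side, B4 holds two hydrogens, C3 holds the former H4 and is the central carbon of an isopropyl group, and neither N8 nor B4 bears a formal charge. The right-hand side has one new bond, H4-C3, which forms. B4-H4 is gone, and C3-N8 drops to a single bond. The one group that is changed stands on N8, an atom whose bonds change, and it stands there on both sides. In the tert-butyl member, N8 is bonded to the quaternary carbon of the tert-butyl group. In the 4-methoxyphenyl member, N8 is bonded to a ring carbon of the 4-methoxyphenyl group, and the methoxy group sits on the ring carbon opposite.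

Which member has the lower, that is the more negative, reaction energy is said only for differences above 1.0 kcal/mol; the structures of reactants and products were optimised once, at B3LYP-D3(BJ)/def2-SVP, and both levels use them; for both members the reaction energy is taken between the reactant and the product, each at its lowest located minimum, right-hand side less left-hand side; what is compared throughout is the electronic reaction energy in the gas phase. Taken at B3LYP-D3(BJ)/def2-SVP, the reaction energy is -30.1 kcal/mol in the tert-butyl member's case and -23.9 kcal/mol in the 4-methoxyphenyl member's, so that the tert-butyl member lies 6.2 kcal/mol lower. At ωB97M-V/def2-TZVP, -30.2 kcal/mol is computed as the reaction energy of the tert-butyl member, -24.3 kcal/mol as that of the 4-methoxyphenyl member, so that the tert-butyl member lies 5.9 kcal/mol lower. The difference, the 4-methoxyphenyl member's reaction energy less the tert-butyl member's, is what a formal exchange would cost or give: the 4-methoxyphenyl member's reaction forwards together with the tert-butyl member's backwards. Between B3LYP-D3(BJ)/def2-SVP and ωB97M-V/def2-TZVP the shifts in reaction energy are -0.1 kcal/mol for the tert-butyl member, -0.4 kcal/mol for the 4-methoxyphenyl member: the difference goes from +6.2 kcal/mol to +5.9 kcal/mol, a change of 0.3 kcal/mol. For this class the count runs over 115 pairs, which draw on 80 reactions: by size, reaction energies shift by 0.3 kcal/mol in the median and differences change by 0.3 kcal/mol; eight in ten differences change by no more than 0.6 kcal/mol; ranking is possible at B3LYP-D3(BJ)/def2-SVP for 79 pairs: at ωB97M-V/def2-TZVP the ranking comes out the same in 74, opposite in none, too close to call in 5; that count includes this pair. If the pair is a new one of this class, carry the difference at B3LYP-D3(BJ)/def2-SVP over unchanged; eight times out of ten the difference at ωB97M-V/def2-TZVP lies within 0.6 kcal/mol of that; the lower member stays the lower in 74 of 79 pairs that can be ranked; single reaction energies are shifted no more than differences in this class: 0.3 kcal/mol against 0.3 kcal/mol in the median; the counts compare one setting with the other and give no verdict on either level. Carried over unchanged, this pair's difference would be off by 0.3 kcal/mol, within the 0.6 kcal/mol allowed; the tert-butyl member stays the lower member, at B3LYP-D3(BJ)/def2-SVP and at ωB97M-V/def2-TZVP.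

How often such an estimate holds was counted on some computed cases of the class; for further cases it may hold less often.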